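`C/[N:8]=[N+:5](\C)[N-:2]C(=O)C(F)(F)F.CO/[CH:1]=[CH:6]/C>>CO[C@H:1]1[N:8](C)[N:5](C)[N:2](C(=O)C(F)(F)F)[C@@H:6]1C`

`C/[N:8]=[N+:5](\C)[N-:2]C(=O)C(F)(F)F.C/[CH:6]=[CH:1]/OC(F)(F)F>>C[N:8]1[N:5](C)[N:2](C(=O)C(F)(F)F)[C@@H:6](C)[C@@H:1]1OC(F)(F)F`

The two reactions shown share their class: either one, taken from left to right as drawn, is a 1,3-dipolar cycloaddition of an azimine to an alkene.

The methoxy member and the trifluoromethoxy member have the same azimine on the left-hand side: a chain of three nitrogens, N8, N5 and N2, with N5 formally positive and N2 formally negative, methyl groups on N8 and N5, and a trifluoroacetyl group on N2. Beside it in each member stands an alkene whose double bond joins C1 to C6, with a methyl group on C6. The right-hand side of each reaction is a single molecule, a saturated five-membered ring of C1, N8, N5, N2 and C6, with no formal charges. In both members, the ring has two bonds that the left-hand side lacks, N8-C1 and N2-C6. N8-N5 drops to a single bond, and C1-C6 drops to a single bond. The one group that is changed sits on C1: a methoxy group in the methoxy member and a trifluoromethoxy group in the trifluoromethoxy member, with three fluorines where the methoxy group has three hydrogens. On the left-hand side, the group is bound through its oxygen to the alkene carbon C1. On the right-hand side, the same oxygen is bound to the ring carbon C1, which carries the new N8-C1 bond, so on both sides the group stands directly on an atom whose bonds change.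

Two reaction energies within 1.0 kcal/mol of each other are too close to call; otherwise the more negative one is named as the lower; the same structures, those optimised in the gas phase, are used in both media; right-hand side less left-hand side, taken between the separate, relaxed molecules of the two sides: that is either member's reaction energy; the reaction energies compared are electronic ones, from the single level B3LYP-D3(BJ)/def2-SVP.

In the gas phase the reaction energy of the methoxy member is -45.6 kcal/mol and that of the trifluoromethoxy member -50.2 kcal/mol: a difference of 4.6 kcal/mol, and the trifluoromethoxy member lies lower.

In a conductor-like polarizable continuum model of acetonitrile the methoxy member shows a reaction energy of -37.9 kcal/mol, the trifluoromethoxy member one of -43.1 kcal/mol; the two differ by 5.2 kcal/mol, with the trifluoromethoxy member the lower.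

The trifluoromethoxy member's reaction energy less the methoxy member's equals the energy of an exchange on paper, in which the trifluoromethoxy member's reaction runs forwards and the methoxy member's backwards.

From the gas phase to the conductor-like model of acetonitrile, +7.7 kcal/mol is the shift of the methoxy member's reaction energy and +7.1 kcal/mol that of the trifluoromethoxy member's; the difference reads -4.6 kcal/mol in the gas phase and -5.2 kcal/mol in the conductor-like model of acetonitrile and so changes by 0.6 kcal/mol.

For this class the count runs over 289 pairs, which draw on 214 reactions: by size, reaction energies shift by 6.1 kcal/mol in the median and differences change by 1.0 kcal/mol; eight in ten differences change by no more than 1.7 kcal/mol; a lower member is named in the gas phase in 224 pairs; in the conductor-like model of acetonitrile that member stays lower in 193, gives way in 1, and the call is too close in 30; this pair was itself counted.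

If the pair is a new one of this class, no correction is applied: the difference in the gas phase is taken over in the conductor-like model of acetonitrile, and eight times out of ten that misses by 1.7 kcal/mol or less; the lower member stays the lower in 193 of 224 pairs that can be ranked; the 1.0 kcal/mol of a difference compares with 6.1 kcal/mol for a reaction energy on its own: at least double; whether the continuum model is right in itself, these counts do not say.

Held against that rule, this pair's difference changes by 0.6 kcal/mol, within the rule's 1.7 kcal/mol; and the trifluoromethoxy member keeps the lower reaction energy from the gas phase to the conductor-like model of acetonitrile.

How often such an estimate holds was counted on some computed cases of the class; for further cases it may hold less often.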